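I look at the bonds of `C[C:5]1(C)[CH:1]=[CH:8][C:7](c2ccc(Br)cc2)=[CH:4][S:6]1>>C[C:5](C)=[CH:1]/[CH:8]=[C:7](/c1ccc(Br)cc1)[CH:4]=[S:6]`. S6-C5 breaks. No new bond forms between atoms that were apart. The other changes lie along the chain, and I take them one by one.

As drawn, the reactant is a six-membered ring of S6, C5, C1, C8, C7 and C4. C5 carries two methyl groups, and C7 carries the bromophenyl group. C1-C8 drops to a single bond. C7-C4 drops to a single bond too. C5-C1 rises to a double bond. C8-C7 rises to a double bond. S6-C4 rises to a double bond. The ring is gone in the product, and S6 ends the open chain as a thiocarbonyl sulfur. The methyl groups stay on C5, and the bromophenyl group stays on C7.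

The step drawn here, read from left to right, is a six-electron ring opening of a 2H-thiopyran, in which the bond from sulfur to the saturated ring carbon breaks, to an open-chain thiocarbonyl compound with a cis middle double bond.

Now the energy. The saddle point and the minima on both sides were optimised at B3LYP-D3(BJ)/def2-SVP. Every other level I use is a single point on those geometries. How much does the barrier differ from level to level? Which way does each shift go? The structures leave both open. I take one level at a time, and I commit to each shift before the next. Barriers are counted from the reactant at its lowest located minimum; unless something else is named they are given in electronic energy, in the gas phase, at B3LYP-D3(BJ)/def2-SVP.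

For the first level on my list, set against B3LYP-D3(BJ)/def2-SVP, B3LYP-D3(BJ)/def2-TZVP//B3LYP-D3(BJ)/def2-SVP moves the barrier, counted from the reactant at its lowest located minimum, by 0.3 kcal/mol, which counts as about the same, both in electronic energy in the gas phase. I note that and go on. Second on my list, set against B3LYP-D3(BJ)/def2-SVP, M06-2X/6-31G(d)//B3LYP-D3(BJ)/def2-SVP raises the barrier, counted from the reactant at its lowest located minimum, by 6.2 kcal/mol, both in electronic energy in the gas phase. The next level has a partner of the same name with another basis set, and I keep the two side by side. Third, set against B3LYP-D3(BJ)/def2-SVP, PBE0-D3(BJ)/def2-SVP//B3LYP-D3(BJ)/def2-SVP raises the barrier, counted from the reactant at its lowest located minimum, by 4.1 kcal/mol, both in electronic energy in the gas phase. Fourth, set against B3LYP-D3(BJ)/def2-SVP, PBE0-D3(BJ)/def2-TZVP//B3LYP-D3(BJ)/def2-SVP raises the barrier, counted from the reactant at its lowest located minimum, by 5.1 kcal/mol, both in electronic energy in the gas phase. One level remains. For that one, set against B3LYP-D3(BJ)/def2-SVP, ωB97X-D/def2-SVP//B3LYP-D3(BJ)/def2-SVP raises the barrier, counted from the reactant at its lowest located minimum, by 6.0 kcal/mol, both in electronic energy in the gas phase.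

With the shifts written down, I turn to the barriers themselves, in the same order of levels, with the geometry's own level at the head. In the calculation, on the geometries optimised at B3LYP-D3(BJ)/def2-SVP, the saddle point's and those of the minima on both sides, the barrier in electronic energy above the reactant at its lowest located minimum in the gas phase comes to 23.8 kcal/mol at B3LYP-D3(BJ)/def2-SVP, 24.1 kcal/mol at B3LYP-D3(BJ)/def2-TZVP, 30.0 kcal/mol at M06-2X/6-31G(d), 27.9 kcal/mol at PBE0-D3(BJ)/def2-SVP, 28.9 kcal/mol at PBE0-D3(BJ)/def2-TZVP and 29.8 kcal/mol at ωB97X-D/def2-SVP.

One more question is open. How far apart do the two sides of the step lie, level by level? I keep the same order. The calculation has a reaction energy of 13.3 kcal/mol in electronic energy between the separate, relaxed molecules of the two sides at B3LYP-D3(BJ)/def2-SVP in the gas phase, and beside it a reaction energy of 12.8 kcal/mol in electronic energy between the separate, relaxed molecules of the two sides at B3LYP-D3(BJ)/def2-TZVP//B3LYP-D3(BJ)/def2-SVP in the gas phase. Next I write down a reaction energy of 17.4 kcal/mol in electronic energy between the separate, relaxed molecules of the two sides at M06-2X/6-31G(d)//B3LYP-D3(BJ)/def2-SVP in the gas phase, and then a reaction energy of 18.0 kcal/mol in electronic energy between the separate, relaxed molecules of the two sides at PBE0-D3(BJ)/def2-SVP//B3LYP-D3(BJ)/def2-SVP in the gas phase. My list closes with a reaction energy of 18.1 kcal/mol in electronic energy between the separate, relaxed molecules of the two sides at PBE0-D3(BJ)/def2-TZVP//B3LYP-D3(BJ)/def2-SVP in the gas phase, and with a reaction energy of 17.5 kcal/mol in electronic energy between the separate, relaxed molecules of the two sides at ωB97X-D/def2-SVP//B3LYP-D3(BJ)/def2-SVP in the gas phase.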